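The forecaster could see the drawn structures, the bonds that change, the level and the medium. It saw no length, energy or charge from the calculation.

The step as drawn is `C[B:9](C)[CH2:2][C:8](c1ccc(C(F)(F)F)cc1)=[O:6]>>C[B:9](C)[O:6][C:8](c1ccc(C(F)(F)F)cc1)=[CH2:2]`

The step drawn here, read from left to right, is a 1,3-shift of boron from carbon to oxygen in an alpha-boryl ketone.

On the left, B9 carries two methyl groups and is bonded to the methylene carbon C2. C2 is joined to the carbonyl carbon C8, and C8 bears O6 and an aryl ring with a trifluoromethyl group para to it. On the right, B9 is bonded to O6, and C2 is a methylene end double-bonded to C8. The two methyl groups stay on B9 and the aryl ring stays on C8. B9-O6 forms and B9-C2 breaks, while C8-O6 drops to a single bond and C2-C8 rises to a double bond.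

The forecaster reasoned that a boron-oxygen bond would be far stronger than a boron-carbon bond. It expected the new carbon-carbon double bond to gain from conjugation with the aryl ring as well. The forecaster concluded that the step should run strongly downhill in free energy. The forecaster pictured boron bridging C2 and O6 in a cyclic, concerted passage. It expected the oxygen lone pair to reach the empty orbital on boron as the boron-carbon bond loosened. The forecaster thought the trifluoromethyl group would make the oxygen a slightly poorer donor, and that this should raise the barrier a little without changing the character of the step. The forecaster inferred that a strongly downhill, cyclic step should have a transition state resembling the reactant. The boron-carbon bond should then be only moderately stretched, and the boron-oxygen bond should still be long. It guessed a figure for the barrier, a length for each of the two bonds to boron, and an early transition state.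

A synthetic chemist wants three things from a step like this: how long the bonds are at the saddle point, how high the climb is, and how far the bonds have come. The carbon side of boron is the place to begin. The optimised structures have B9-C2 at 1.60 Å at the reactant end of the path and B9-C2 at 1.89 Å at the transition state. The forecast of 1.95 Å for B9-C2 is 0.06 Å longer than the calculated value and counts as a hit. Over on the oxygen side, the path ends with B9-O6 at 1.38 Å at the product end of the path, and the saddle point has B9-O6 at 1.57 Å at the transition state. The forecast of 1.90 Å for B9-O6 is 0.33 Å longer than the calculated value.

Energies come next. Energies are given in free energy (harmonic, 1 atm) at ωB97M-V/def2-TZVP//B3LYP-D3(BJ)/def2-SVP in the gas phase, unless something else is named, and a barrier is counted from the reactant at its lowest located minimum. The step as a whole carries a -14.3 kcal/mol reaction energy in free energy (harmonic, 1 atm) between the separate, relaxed molecules of the two sides at ωB97M-V/def2-TZVP//B3LYP-D3(BJ)/def2-SVP in the gas phase. The climb comes out as a barrier of 12.2 kcal/mol in free energy (harmonic, 1 atm) above the reactant at its lowest located minimum at ωB97M-V/def2-TZVP//B3LYP-D3(BJ)/def2-SVP in the gas phase. The blind forecast of 18.0 kcal/mol for the barrier in free energy (harmonic, 1 atm) above the reactant at its lowest located minimum at ωB97M-V/def2-TZVP//B3LYP-D3(BJ)/def2-SVP in the gas phase lies 5.8 kcal/mol over the calculated value.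

How far along are the bonds at the saddle point? The bond orders are of Wiberg's kind, in the IAO basis and the charges are IAO charges, at B3LYP-D3(BJ)/def2-SVP. Boron has a charge of 0.37 e on B9 at the reactant end of the path and a charge of 0.33 e on B9 at the transition state. O6 has a charge of -0.41 e on O6 at the reactant end of the path and a charge of -0.36 e on O6 at the transition state. Boron's two bonds come to a B9-O6 bond order of 0.71 and a B9-C2 bond order of 0.55. The carbon frame shows a C2-C8 bond order of 1.30 and a C8-O6 bond order of 1.32. Counted against the two ends of the path, B9-O6 has made 59% of its change in bond order, and B9-C2 has made 42% of its change in bond order. On average the two forming and breaking bonds stand at 51% of their change in bond order, with a synchronicity of 0.84 at the transition state. At the transition state, B9-O6 is further along than B9-C2. The path runs in one stage. The blind forecast that the transition state would be early does not hold: the saddle point is central.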